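Exam question: what is the barrier of the step `C/[C:3]([CH3:6])=[CH:4]/[N-:9][N+:10]#[C:2]C1OCCO1>>C[C:3](=[CH2:6])/[CH:4]=[N:9]\[N:10]=[CH:2]\C1OCCO1`, and which numbers can be quoted for its one saddle point?

The bond H6-C6 breaks and the new bond H6-C2 forms. C6 is a methyl carbon on C3, and C2 is the carbon at the other end of the chain, the one that carries the ring of two oxygens and three carbons. Between these two ends the drawn bonds shift as well: C6-C3 rises to a double bond, C3-C4 drops to a single bond and C4-N9 rises to a double bond. N10-C2 is drawn triple in the reactant and double in the product. The formal charges on N9 and N10 are gone from the product as drawn.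

As drawn, from left to right, this step is a [1,6] shift of hydrogen from a methyl group, cis to the dipole on the far carbon of the vinyl group, to the nitrile carbon of an N-vinyl nitrile imine, giving an azine.

This shift is one of two rival steps of this nitrile imine, and this calculation does not show it to beat the other, ring closure to a 4H-pyrazole.

Four things are open. How high does the saddle point stand above the reactant? How far does that height move with the kind of energy? How far does it move with the level of theory, on unchanged geometries? And where does the step end?

Unless something else is named, barriers are counted from the reactant at its lowest located minimum and given in electronic energy, in the gas phase, at ωB97M-V/def2-TZVP//B3LYP-D3(BJ)/def2-SVP. On that footing the calculation gives a barrier of 27.5 kcal/mol at ωB97M-V/def2-TZVP//B3LYP-D3(BJ)/def2-SVP in the gas phase, in electronic energy, above the reactant at its lowest located minimum.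

Now the kind of energy. Zero-point energy comes in next, and the step shows a barrier of 24.9 kcal/mol at ωB97M-V/def2-TZVP//B3LYP-D3(BJ)/def2-SVP in the gas phase, in electronic energy with zero-point energy, above the reactant at its lowest located minimum. Enthalpy is the following kind, with a barrier of 24.2 kcal/mol at ωB97M-V/def2-TZVP//B3LYP-D3(BJ)/def2-SVP in the gas phase, in enthalpy, above the reactant at its lowest located minimum.

The next quantity is the one that enters the rate constant of transition-state theory, the difference between the saddle point and the reactant at fixed temperature and pressure. Taken with harmonic modes, it comes to a barrier of 26.3 kcal/mol at ωB97M-V/def2-TZVP//B3LYP-D3(BJ)/def2-SVP in the gas phase, in free energy (harmonic, 1 atm), above the reactant at its lowest located minimum. A change of standard state brings a barrier of 26.3 kcal/mol at ωB97M-V/def2-TZVP//B3LYP-D3(BJ)/def2-SVP in the gas phase, in free energy (harmonic, 1 M), above the reactant at its lowest located minimum. The treatment of the low modes is the next choice, and here the step has a barrier of 26.0 kcal/mol at ωB97M-V/def2-TZVP//B3LYP-D3(BJ)/def2-SVP in the gas phase, in free energy (low modes after Grimme, 1 atm), above the reactant at its lowest located minimum. The same change of standard state then brings a barrier of 26.0 kcal/mol at ωB97M-V/def2-TZVP//B3LYP-D3(BJ)/def2-SVP in the gas phase, in free energy (low modes after Grimme, 1 M), above the reactant at its lowest located minimum.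

Now the level of theory, with the structures held as they are. Side by side, on the geometries optimised at B3LYP-D3(BJ)/def2-SVP, the saddle point's and those of the minima on both sides, the barrier in electronic energy above the reactant at its lowest located minimum in the gas phase comes to 25.7 kcal/mol at B3LYP-D3(BJ)/def2-SVP, 27.5 kcal/mol at M06-2X/6-311+G(d,p), 26.1 kcal/mol at ωB97X-D/6-311+G(d,p), 25.9 kcal/mol at ωB97X-D/def2-SVP and 27.5 kcal/mol at ωB97M-V/def2-TZVP.

Each single-point level can then be set against the level of the geometries. For the first of them, from B3LYP-D3(BJ)/def2-SVP to M06-2X/6-311+G(d,p)//B3LYP-D3(BJ)/def2-SVP the barrier, counted from the reactant at its lowest located minimum, rises by 1.8 kcal/mol; both barriers are in electronic energy in the gas phase. The next comparison is this one: from B3LYP-D3(BJ)/def2-SVP to ωB97X-D/6-311+G(d,p)//B3LYP-D3(BJ)/def2-SVP the barrier, counted from the reactant at its lowest located minimum, moves by 0.4 kcal/mol: the two values count as about the same; both barriers are in electronic energy in the gas phase. The third pair stays within one small basis: from B3LYP-D3(BJ)/def2-SVP to ωB97X-D/def2-SVP//B3LYP-D3(BJ)/def2-SVP the barrier, counted from the reactant at its lowest located minimum, moves by 0.2 kcal/mol: the two values count as about the same; both barriers are in electronic energy in the gas phase.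

That leaves the end of the step, the product `C=C(C)/C=N\N=C\C1OCCO1`.

The step has a reaction energy of -21.4 kcal/mol at B3LYP-D3(BJ)/def2-SVP in the gas phase, in electronic energy, between the minima at the two ends of the path.

It also has a reaction energy of -27.5 kcal/mol at ωB97M-V/def2-TZVP//B3LYP-D3(BJ)/def2-SVP in the gas phase, in electronic energy, between the minima at the two ends of the path.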